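`c1coc(/[N:6]=[CH:9]/[CH:1]=[CH:7]\[CH3:2])c1`

In the reactant, N6 carries a furan ring, bonded through the ring carbon next to the ring oxygen, and at the other end of the chain C2 is a methyl carbon with three hydrogens, H2 among them: `c1coc(/[N:6]=[CH:9]/[CH:1]=[CH:7]\[CH3:2])c1>>c1coc([NH:6]/[CH:9]=[CH:1]\[CH:7]=[CH2:2])c1`. The step drawn here, read from left to right, is a [1,5] sigmatropic shift of hydrogen from a methyl group, cis to the imine carbon and facing the lone pair of nitrogen, to the nitrogen of a 1-azadiene, giving a dienamine. The reactant is an imine whose nitrogen N6 bears no hydrogen: it has the furan ring on one side and the double bond to C9 on the other. C9 bears one hydrogen and is singly bonded to C1; C1 and C7 each bear one hydrogen and share a double bond; C7 is singly bonded to C2. The product is an amine in which N6 bears the furan ring, C9 and the former H2. Its carbon chain runs from C9, on N6, to a methylene end at C2 with two hydrogens. H2 passes from C2 to N6: H2-N6 is the new bond, and H2-C2 is gone. C9-N6 drops to a single bond and C1-C9 rises to a double bond. C7-C1 drops to a single bond and C2-C7 rises to a double bond. Electronic energies in the gas phase are used throughout; one set of geometries, optimised at B3LYP-D3(BJ)/def2-SVP, serves both levels; by reaction energy is meant the difference between the reactant and the product, each at its lowest located minimum. The reaction energy of this step is 5.2 kcal/mol at M06-2X/def2-TZVP, 5.6 kcal/mol at ωB97M-V/def2-TZVP: a shift of +0.4 kcal/mol. In this class, with 193 steps counted, the same change of level shifts the reaction energy by +1.1 kcal/mol in the median, by +0.6 kcal/mol to +1.5 kcal/mol in eight of ten; this step is not among those counted; it lies under that span. Given a further step of the class, the estimate of the reaction energy at ωB97M-V/def2-TZVP is the value at M06-2X/def2-TZVP plus 1.1 kcal/mol, allowing 0.5 kcal/mol, that span's farthest reach from its median; the margin is on the shift between the two levels alone, not on how accurate either level is. Worked on this step, 5.2 kcal/mol plus 1.1 kcal/mol makes 6.3 kcal/mol; the calculation at ωB97M-V/def2-TZVP has 5.6 kcal/mol; the difference, 0.7 kcal/mol, is outside the margin; the rule aside, only 0.4 kcal/mol separates the value at M06-2X/def2-TZVP from the value at ωB97M-V/def2-TZVP: the estimate lies further off than that.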